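The first thought on seeing these two structures would be to ask which ends of the two molecules meet. The step as drawn answers that: `CN(C)C(=O)[CH:3]=[N+:2]=[N-:9].C[C:1]#[C:7]C(F)F>>CN(C)C(=O)[C@@H:3]1[N:2]=[N:9][C:7](C(F)F)=[C:1]1C`. As drawn, from left to right, this step is a 1,3-dipolar cycloaddition of a diazo compound to an alkyne. Partner A is `CN(C)C(=O)[CH:3]=[N+:2]=[N-:9]`, which bears N2, C3 and N9, and partner B is `C[C:1]#[C:7]C(F)F`, which bears C1 and C7.

In partner A, C3 carries the dimethylamide group and one hydrogen, and the chain runs on through N2, with its formal positive charge, to N9, with its formal negative charge. In partner B, C1 carries a methyl group, C7 carries the difluoromethyl group, and a triple bond joins the two. Two bonds form, C3-C1 and N9-C7, so a five-membered ring closes. In the drawn product C3-N2 drops to a single bond, and the ring holds one double bond between C1 and C7 and another between N2 and N9. C3 stays a carbon with one hydrogen on it, now in the ring.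

A forecaster with only these drawings would reason from the substituents. The forecaster reasoned that the amide group would draw electron density out of the dipole. The difluoromethyl group would do the same to the alkyne, so neither partner should be strongly activated toward the other. The forecaster still expected the diazo carbon to behave as a nucleophile. It reasoned that C1 would be the more electrophilic end of the triple bond. C3-C1 should therefore be clearly more advanced than N9-C7 at the transition state, and N9-C7 should trail with the longer distance. For the height of the barrier, the forecaster argued that an internal alkyne would be a poorer partner than a terminal one. It also expected a cost in entropy on the way to a cyclic transition state, even when counted from the complex of the two partners. The forecaster concluded with one figure for the barrier and one length for each forming bond. Both bonds would be partly made and the alkyne already bending, so the forecaster judged the transition state to be central, neither early nor late.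

Now to the calculation. Here the level is ωB97M-V/def2-TZVP//B3LYP-D3(BJ)/def2-SVP in the gas phase, energies are told in free energy (harmonic, 1 atm) and a barrier is measured from the complex of the two partners, save where something else is named. Level after level on the same structures (the saddle point and the minima on both sides, from B3LYP-D3(BJ)/def2-SVP), the barrier in free energy (harmonic, 1 atm) above the complex of the two partners in the gas phase reads 24.4 kcal/mol at B3LYP-D3(BJ)/def2-SVP, 24.8 kcal/mol at B3LYP-D3(BJ)/def2-TZVP, 26.8 kcal/mol at M06-2X/def2-TZVP, 26.1 kcal/mol at ωB97X-D/6-311+G(d,p) and 25.4 kcal/mol at ωB97M-V/def2-TZVP. The blind forecast of 23.5 kcal/mol for the barrier in free energy (harmonic, 1 atm) above the complex of the two partners at ωB97M-V/def2-TZVP//B3LYP-D3(BJ)/def2-SVP in the gas phase lies 1.9 kcal/mol under the calculated value and counts as a hit. Over the whole step the calculation has a reaction energy of -41.0 kcal/mol at ωB97M-V/def2-TZVP//B3LYP-D3(BJ)/def2-SVP in the gas phase, in free energy (harmonic, 1 atm), between the minima at the two ends of the path.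

Next, the frontier orbitals. Partner A has the HOMO of partner A at -6.5 eV at B3LYP-D3(BJ)/def2-SVP and the LUMO of partner A at -1.9 eV at B3LYP-D3(BJ)/def2-SVP. Partner B has the HOMO of partner B at -7.8 eV at B3LYP-D3(BJ)/def2-SVP and the LUMO of partner B at 0.2 eV at B3LYP-D3(BJ)/def2-SVP. The gap from the HOMO of partner B to the LUMO of partner A at B3LYP-D3(BJ)/def2-SVP, 5.9 eV, is smaller than the gap from the HOMO of partner A to the LUMO of partner B at B3LYP-D3(BJ)/def2-SVP, 6.7 eV.

Then the geometry. In the ring the new carbon-carbon bond is C3-C1 at 1.50 Å at the product end of the path, and the optimised saddle point has C3-C1 at 2.24 Å at the transition state. The forecast of 2.25 Å for C3-C1 is 0.01 Å longer than the calculated value and counts as a hit. The new bond on the nitrogen side comes out as N9-C7 at 1.42 Å at the product end of the path, and the saddle point has N9-C7 at 2.27 Å at the transition state. The forecast of 2.50 Å for N9-C7 is 0.23 Å longer than the calculated value.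

How far have the changing bonds come at the saddle point? The bond orders are of Wiberg's kind, in the IAO basis and the charges are IAO charges, at B3LYP-D3(BJ)/def2-SVP. In those terms, the bond order of C3-C1 at the transition state, 0.31, and that of N9-C7, 0.27, are about the same. C3-C1 stands at 30% of its change in bond order at the transition state, and N9-C7 stands at 24% of its change in bond order. The two forming bonds have made 27% of their change in bond order on average, with a synchronicity of 0.88 at the transition state. The multiple bonds of the two partners stand at C3-N2 with a bond order of 1.28 at the transition state, C1-C7 with a bond order of 2.45 and N2-N9 with a bond order of 2.28. Charge has moved between the partners by then: partner A has given up 0.09 e of charge at the transition state, and partner B has taken up 0.09 e of charge at the transition state. Along the path the bonds change in one stage. The blind forecast that the transition state would be central does not hold: the saddle point is early.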